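One bond has to form and one has to break in `COc1ccccc1[C:8](=[S:4])[O:2][c:1]1ccccc1>>COc1ccccc1[C:8]([S:4][c:1]1ccccc1)=[O:2]`: C1-S4 forms and C1-O2 breaks. Within the same set of atoms, O2-C8 rises to a double bond and C8-S4 drops to a single bond. The unsubstituted ring leaves O2 and ends on S4, while the ring with the methoxy group stays on C8.

The step drawn here, read from left to right, is a 1,3 shift of an aryl group from oxygen to sulfur in O-aryl thiono compounds.

How high is the saddle point between these two structures? Every answer needs a convention, and this text opens with one: the setting, unless another is named: electronic energy, ωB97M-V/def2-TZVP//B3LYP-D3(BJ)/def2-SVP, the gas phase, with a barrier measured from the reactant at its lowest located minimum. The climb to the saddle point comes out as a 41.3 kcal/mol barrier at ωB97M-V/def2-TZVP//B3LYP-D3(BJ)/def2-SVP in the gas phase, in electronic energy, above the reactant at its lowest located minimum.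

What happens to that figure once the nuclei carry their vibrational energy? The step then has a 39.7 kcal/mol barrier at ωB97M-V/def2-TZVP//B3LYP-D3(BJ)/def2-SVP in the gas phase, in electronic energy with zero-point energy, above the reactant at its lowest located minimum. Seen as a shift, going from electronic energy to electronic energy with zero-point energy at B3LYP-D3(BJ)/def2-SVP in the gas phase lowers the barrier, counted from the reactant at its lowest located minimum, by 1.6 kcal/mol.

And with thermal terms included? The enthalpy profile has a 39.6 kcal/mol barrier at ωB97M-V/def2-TZVP//B3LYP-D3(BJ)/def2-SVP in the gas phase, in enthalpy, above the reactant at its lowest located minimum.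

Where does free energy place the same saddle point? The harmonic treatment gives a 40.7 kcal/mol barrier at ωB97M-V/def2-TZVP//B3LYP-D3(BJ)/def2-SVP in the gas phase, in free energy (harmonic, 1 atm), above the reactant at its lowest located minimum. As a shift, going from electronic energy to free energy (harmonic, 1 atm) at B3LYP-D3(BJ)/def2-SVP in the gas phase moves the barrier, counted from the reactant at its lowest located minimum, by 0.6 kcal/mol: the two values count as about the same.

How does the treatment of low modes enter? With that treatment, the step has a 40.0 kcal/mol barrier at ωB97M-V/def2-TZVP//B3LYP-D3(BJ)/def2-SVP in the gas phase, in free energy (low modes after Grimme, 1 atm), above the reactant at its lowest located minimum. The same change, read as a shift, is this: going from electronic energy to free energy (low modes after Grimme, 1 atm) at B3LYP-D3(BJ)/def2-SVP in the gas phase lowers the barrier, counted from the reactant at its lowest located minimum, by 1.3 kcal/mol.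

What does the choice of standard state do? The standard state of a free energy is the reference concentration of each dissolved species, the amount per volume at which its free energy is quoted. On that footing, the harmonic treatment gives a 40.7 kcal/mol barrier at ωB97M-V/def2-TZVP//B3LYP-D3(BJ)/def2-SVP in the gas phase, in free energy (harmonic, 1 M), above the reactant at its lowest located minimum. The treatment of low modes, on the same footing, gives a 40.0 kcal/mol barrier at ωB97M-V/def2-TZVP//B3LYP-D3(BJ)/def2-SVP in the gas phase, in free energy (low modes after Grimme, 1 M), above the reactant at its lowest located minimum.

From where else can the count begin? The minimum at the reactant end of the path is a starting point of its own. Counted from there, the climb is a 39.8 kcal/mol barrier at ωB97M-V/def2-TZVP//B3LYP-D3(BJ)/def2-SVP in the gas phase, in electronic energy, above the minimum at the reactant end of the path.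

Where does the step lead?

The step ends at a reaction energy of -12.8 kcal/mol at B3LYP-D3(BJ)/def2-SVP in the gas phase, in electronic energy, between the minima at the two ends of the path.

The same step has a reaction energy of -13.8 kcal/mol at ωB97M-V/def2-TZVP//B3LYP-D3(BJ)/def2-SVP in the gas phase, in electronic energy, between the minima at the two ends of the path.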